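When `C=CC[N+](=C)[O-]` meets `C=C[N+](=O)[O-]`, which alkene carbon takes the oxygen, and what does the endo or exo shape do to the barrier?

What has to happen in the structures? The labelled partners are `C=CC[N+:8](=[CH2:4])[O-:5]` and `O=[N+]([O-])[CH:2]=[CH2:6]`. N8 carries both C4 and O5, with a double bond to C4 and a formal negative charge on O5. C2 bears the nitro group, and C6 is the bare methylene end. Two bonds form on every path, one from C4 and one from O5, and a ring of five atoms closes through N8. C4-N8 drops to a single bond, and C2-C6 drops to a single bond.

Which carbon goes where? If C4-C2 and O5-C6 are the new bonds, the nitro group ends up on a ring carbon bonded to two carbons. If C4-C6 and O5-C2 are the new bonds, it ends up on the ring carbon bonded to O5. Each choice comes in an endo and an exo form. The four products are drawn as `C=CCN1C[C@@H]([N+](=O)[O-])CO1` on the exo substituted carbon at carbon path, `C=CCN1CC[C@@H]([N+](=O)[O-])O1` on the endo substituted carbon at oxygen path, `C=CCN1C[C@H]([N+](=O)[O-])CO1` on the endo substituted carbon at carbon path, and `C=CCN1CC[C@H]([N+](=O)[O-])O1` on the exo substituted carbon at oxygen path. For each choice, the endo and exo drawings are mirror images, but the hand drawn is arbitrary, as each path gives both enantiomers.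

How far apart are the closing atoms at each transition state? For the charges that come with the answer, bond orders are Wiberg bond orders in the IAO basis and charges are IAO charges, at B3LYP-D3(BJ)/def2-SVP. The optimised structure has lengths of 2.28 Å for C4-C2 and 1.93 Å for O5-C6 at the transition state of the exo substituted carbon at carbon path, and the transition state of the exo substituted carbon at carbon path is early. Its alkene carbons show C2 with a charge of -0.18 e at the transition state of the exo substituted carbon at carbon path and C6 with a charge of -0.17 e.

What do the distances look like with C2 joined to O5 in the endo form? The calculation finds lengths of 2.05 Å for C4-C6 and 2.22 Å for O5-C2 at the transition state of the endo substituted carbon at oxygen path. At the transition state of the endo substituted carbon at oxygen path, C4-C6 is further along than O5-C2, and the transition state of the endo substituted carbon at oxygen path is early. Its alkene carbons carry C6 with a charge of -0.29 e at the transition state of the endo substituted carbon at oxygen path and C2 with a charge of -0.07 e.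

The endo substituted carbon at carbon path closes C4-C2 and O5-C6 as well. What are its distances? Its structure has lengths of 2.24 Å for C4-C2 and 1.90 Å for O5-C6 at the transition state of the endo substituted carbon at carbon path, and the transition state of the endo substituted carbon at carbon path is central. On its alkene carbons stand C2 with a charge of -0.18 e at the transition state of the endo substituted carbon at carbon path and C6 with a charge of -0.17 e.

And the exo form with O5-C2? This structure has lengths of 2.06 Å for C4-C6 and 2.23 Å for O5-C2 at the transition state of the exo substituted carbon at oxygen path. At the transition state of the exo substituted carbon at oxygen path, O5-C2 is less advanced than C4-C6, and the transition state of the exo substituted carbon at oxygen path is early. Its alkene carbons hold C6 with a charge of -0.29 e at the transition state of the exo substituted carbon at oxygen path and C2 with a charge of -0.08 e.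

How high is each barrier from the common zero? Unless something else is named, an energy here is an electronic energy at ωB97M-V/def2-TZVP on geometries from B3LYP-D3(BJ)/def2-SVP in the gas phase, and a barrier is counted from the separated molecules. The calculation arrives at a barrier on the exo substituted carbon at carbon path of 4.7 kcal/mol in electronic energy above the separated molecules at ωB97M-V/def2-TZVP//B3LYP-D3(BJ)/def2-SVP in the gas phase. Beside it stands a barrier on the endo substituted carbon at oxygen path of 6.1 kcal/mol in electronic energy above the separated molecules at ωB97M-V/def2-TZVP//B3LYP-D3(BJ)/def2-SVP in the gas phase. Then comes a barrier on the endo substituted carbon at carbon path of 2.5 kcal/mol in electronic energy above the separated molecules at ωB97M-V/def2-TZVP//B3LYP-D3(BJ)/def2-SVP in the gas phase. The set is completed by a barrier on the exo substituted carbon at oxygen path of 5.7 kcal/mol in electronic energy above the separated molecules at ωB97M-V/def2-TZVP//B3LYP-D3(BJ)/def2-SVP in the gas phase.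

What does the endo form do when C4 bonds to C2? Going from the exo substituted carbon at carbon path to the endo substituted carbon at carbon path lowers the barrier in electronic energy above the separated molecules at ωB97M-V/def2-TZVP//B3LYP-D3(BJ)/def2-SVP in the gas phase by 2.2 kcal/mol, from 4.7 kcal/mol to 2.5 kcal/mol. Between these two, the endo substituted carbon at carbon path is favoured over the exo substituted carbon at carbon path, of the paths computed.

And how do the paths with C2 joined to O5 stand beside that endo path? The barrier in electronic energy above the separated molecules at ωB97M-V/def2-TZVP//B3LYP-D3(BJ)/def2-SVP in the gas phase on the endo substituted carbon at carbon path, 2.5 kcal/mol, is lower than that on the endo substituted carbon at oxygen path, 6.1 kcal/mol. The barrier in electronic energy above the separated molecules at ωB97M-V/def2-TZVP//B3LYP-D3(BJ)/def2-SVP in the gas phase on the exo substituted carbon at oxygen path, 5.7 kcal/mol, is higher than that on the endo substituted carbon at carbon path, 2.5 kcal/mol.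

How wide is the spread over all four? The series spans a range of 3.6 kcal/mol between the lowest and the highest value of the barrier in electronic energy above the separated molecules at ωB97M-V/def2-TZVP//B3LYP-D3(BJ)/def2-SVP in the gas phase in the series. The lowest barrier in electronic energy above the separated molecules at ωB97M-V/def2-TZVP//B3LYP-D3(BJ)/def2-SVP in the gas phase in the series is 2.5 kcal/mol, on the endo substituted carbon at carbon path.

Now the products. What does each ring closure come to? The calculation has a reaction energy of -35.7 kcal/mol in electronic energy between the separate, relaxed molecules of the two sides at ωB97M-V/def2-TZVP//B3LYP-D3(BJ)/def2-SVP in the gas phase on the exo substituted carbon at carbon path. Beside it stands a reaction energy of -39.7 kcal/mol in electronic energy between the separate, relaxed molecules of the two sides at ωB97M-V/def2-TZVP//B3LYP-D3(BJ)/def2-SVP in the gas phase on the endo substituted carbon at oxygen path. Then comes a reaction energy of -36.7 kcal/mol in electronic energy between the separate, relaxed molecules of the two sides at ωB97M-V/def2-TZVP//B3LYP-D3(BJ)/def2-SVP in the gas phase on the endo substituted carbon at carbon path. The set ends with a reaction energy of -38.8 kcal/mol in electronic energy between the separate, relaxed molecules of the two sides at ωB97M-V/def2-TZVP//B3LYP-D3(BJ)/def2-SVP in the gas phase on the exo substituted carbon at oxygen path. Between the mirror-image products of each endo and exo pair, the gap in reaction energy can only come from the conformers computed.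

Does the reaction energy go along with the barrier here?

Among the four paths, in every pair that differs in both, the lower barrier in electronic energy above the separated molecules at ωB97M-V/def2-TZVP//B3LYP-D3(BJ)/def2-SVP in the gas phase goes with the higher reaction energy between the separate, relaxed molecules of the two sides; in one further pair the barrier differs though the reaction energy does not.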